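The bonds to be made and broken in `CCC[N+:2](=[CH2:9])[CH-:1][CH:7]=[C:8](C)[CH3:4]>>CCC[N:2]([CH3:9])/[CH:1]=[CH:7]\[C:8](C)=[CH2:4]` are H4-C9 and H4-C4. The step drawn here, read from left to right, is a [1,6] shift of hydrogen from a methyl group, cis to the dipole on the far carbon of the vinyl group, to the methylene end of a vinyl azomethine ylide, giving an N-methyl-1-aminodiene. The reactant is an overall neutral ylide with separated formal charges: N2 bears the positive charge and C1 the negative one. N2 carries three carbon substituents: a propyl group, the methylene carbon C9, which is double-bonded to it, and C1. C1 bears one hydrogen and is joined to C7, and C7 is double-bonded to C8. C8 carries two methyl groups. One of them is C4, and H4 is one of its three hydrogens. In the step, H4-C4 breaks and H4-C9 forms. N2-C9 drops to a single bond, and C8-C7 drops to a single bond. C7-C1 rises to a double bond, and C4-C8 rises to a double bond. The product carries no formal charges. New in it are the methyl group C9 on N2, the C7-C1 double bond, drawn with N2 and C8 cis across it, and the methylene end C4 on C8. In this class one molecule passes through the saddle point; its barriers here are measured from the reactant at its lowest located minimum, at B3LYP-D3(BJ)/def2-SVP, gas phase, on that level's own geometries and harmonic frequencies. The energy that vibrations keep at absolute zero, the zero-point energy, differs between starting point and saddle point: that difference is added to the electronic barrier. For this step the calculation gives 5.3 kcal/mol in electronic energy and 3.7 kcal/mol with zero-point energy: its correction is -1.6 kcal/mol. Counted over 127 of the class's steps, the correction has a median of -1.6 kcal/mol; the middle four fifths reach from -2.1 kcal/mol to -1.2 kcal/mol; the step told here lies inside that range. For a further step of the class: its electronic barrier less 1.6 kcal/mol, margin 0.5 kcal/mol: enough in at least four of five counted steps. Applied here the rule yields 3.7 kcal/mol, the calculation 3.7 kcal/mol; that leaves 0.0 kcal/mol, which is inside the margin.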